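`C=[N:3][C:7](C)(C(N)=O)[O:4][CH3:6]`

Notes to self on this fragmentation. Bonds that change: C6-N3 forms, C6-O4 breaks, N3-C7 breaks. C7-O4, drawn single in the starting material, rises to a double bond in the product.

The labelled reaction is `C=[N:3][C:7](C)(C(N)=O)[O:4][CH3:6]>>C=[N:3][CH3:6].C[C:7](C(N)=O)=[O:4]`. In the reactant `C=[N:3][C:7](C)([O:4][CH3:6])C(N)=O`, C7 is a carbon with four substituents: the imine nitrogen N3, the methoxy oxygen O4, a methyl group and the primary amide group. The methyl carbon C6 hangs on O4. What has to happen is a handover of that methyl group from oxygen to nitrogen while nitrogen lets go of C7. The pieces that come out are the imine `C=[N:3][CH3:6]`, which now carries C6 on N3, and the keto amide `C[C:7](=[O:4])C(N)=O`, where C7 and O4 make up the new carbonyl group.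

Shape of the saddle point: the reacting atoms N3, C7, O4 and C6 form a ring of four atoms. The methyl carbon bridges the two heteroatoms that both sit on C7.

The saddle point and the minima on both sides were optimised at B3LYP-D3(BJ)/def2-SVP in the gas phase. The other levels are single points on those geometries.

Questions I want answered when I come back to this. How high is the barrier for passing a methyl group across such a ring? What number does each of the other levels give for it? Where do the products land relative to the reactant?

Convention for everything below: unless something else is named, an energy here is an electronic energy at B3LYP-D3(BJ)/def2-SVP in the gas phase, and a barrier is counted from the minimum at the reactant end of the path.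

Barriers, all three side by side: on the geometries optimised at B3LYP-D3(BJ)/def2-SVP, the saddle point's and those of the minima on both sides, the barrier in electronic energy above the minimum at the reactant end of the path in the gas phase comes to 64.6 kcal/mol at B3LYP-D3(BJ)/def2-SVP, 70.7 kcal/mol at M06-2X/def2-TZVP and 67.0 kcal/mol at ωB97M-V/def2-TZVP.

Now the reaction energies, in the same order of levels. For the geometry's own level the calculation finds a reaction energy of -2.9 kcal/mol in electronic energy between the minima at the two ends of the path at B3LYP-D3(BJ)/def2-SVP in the gas phase. Next comes a reaction energy of 0.3 kcal/mol in electronic energy between the minima at the two ends of the path at M06-2X/def2-TZVP//B3LYP-D3(BJ)/def2-SVP in the gas phase. The third entry is a reaction energy of -1.6 kcal/mol in electronic energy between the minima at the two ends of the path at ωB97M-V/def2-TZVP//B3LYP-D3(BJ)/def2-SVP in the gas phase.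

Finally the shifts of the barrier against the geometry's own level. Set against B3LYP-D3(BJ)/def2-SVP, M06-2X/def2-TZVP//B3LYP-D3(BJ)/def2-SVP raises the barrier, counted from the minimum at the reactant end of the path, by 6.2 kcal/mol, both in electronic energy in the gas phase. Set against B3LYP-D3(BJ)/def2-SVP, ωB97M-V/def2-TZVP//B3LYP-D3(BJ)/def2-SVP raises the barrier, counted from the minimum at the reactant end of the path, by 2.4 kcal/mol, both in electronic energy in the gas phase.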